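The 4-acetylphenyl member: `CC(=O)c1ccc(-[n:4]2[n:8][c:5](C)[o:9][c:3]2=O)cc1>>CC(=O)c1ccc([N-:4][N+:8]#[C:5]C)cc1.O=[C:3]=[O:9]`. The pentafluorophenyl member: `C[c:5]1[n:8][n:4](-c2c(F)c(F)c(F)c(F)c2F)[c:3](=O)[o:9]1>>C[C:5]#[N+:8][N-:4]c1c(F)c(F)c(F)c(F)c1F.O=[C:3]=[O:9]`.

Taken from left to right as drawn, each of the two reactions is a loss of carbon dioxide from a 1,3,4-oxadiazol-2(3H)-one to a nitrile imine.

Both left-hand sides hold the same five-membered ring, bearing a methyl group and a carbonyl oxygen, and both right-hand sides hold carbon dioxide. The ring atoms, in sequence, are N4, N8, C5, O9 and C3, with the methyl group on C5 and the carbonyl oxygen on C3. Each left-hand side is this single ring compound. Each right-hand side is two separate molecules: carbon dioxide, made up of C3, O9 and the carbonyl oxygen, and an open chain in which N4, N8 and C5 are linked in a row, with a formal negative charge on N4 and a formal positive charge on N8. The ring bonds C5-O9 and N4-C3 break. C3-O9, a single bond in the ring, rises to a double bond in carbon dioxide. C5-N8, drawn double in the ring, is drawn triple on the right-hand side.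

The one group that is changed is the group on N4: 4-acetylphenyl in the 4-acetylphenyl member, pentafluorophenyl in the pentafluorophenyl member. On each side of the reaction it is bonded directly to N4, an atom that loses its bond to C3. The other broken bond, C5-O9, lies further off, with N8 between N4 and C5. In the 4-acetylphenyl group the acetyl substituent stands para to the ring carbon bonded to N4; in the pentafluorophenyl group fluorine occupies all five remaining ring positions.

The reaction energies compared are electronic ones, for the gas phase; two reaction energies within 1.0 kcal/mol of each other are too close to call; otherwise the more negative one is named as the lower; the four numbers rest on the structures optimised at B3LYP-D3(BJ)/def2-SVP; one definition serves both members: right-hand side less left-hand side, taken between the separate, relaxed molecules of the two sides.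

At B3LYP-D3(BJ)/def2-SVP, 43.5 kcal/mol is computed as the reaction energy of the 4-acetylphenyl member, 39.4 kcal/mol as that of the pentafluorophenyl member: a difference of 4.1 kcal/mol, and the pentafluorophenyl member lies lower.

At ωB97M-V/def2-TZVP the 4-acetylphenyl member shows a reaction energy of 47.9 kcal/mol, the pentafluorophenyl member one of 44.4 kcal/mol; the pentafluorophenyl member's reaction energy is the lower of the two, by 3.5 kcal/mol.

The difference, the pentafluorophenyl member's reaction energy less the 4-acetylphenyl member's, is what a formal exchange would cost or give: the pentafluorophenyl member's reaction forwards together with the 4-acetylphenyl member's backwards.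

From B3LYP-D3(BJ)/def2-SVP to ωB97M-V/def2-TZVP, +4.4 kcal/mol is the shift of the 4-acetylphenyl member's reaction energy and +5.0 kcal/mol that of the pentafluorophenyl member's: the difference goes from -4.1 kcal/mol to -3.5 kcal/mol, a change of 0.6 kcal/mol.

For this class the count runs over 86 pairs, which draw on 41 reactions: by size, reaction energies shift by 4.2 kcal/mol in the median and differences change by 0.2 kcal/mol; eight in ten differences change by no more than 0.6 kcal/mol; a lower member is named at B3LYP-D3(BJ)/def2-SVP in 49 pairs; at ωB97M-V/def2-TZVP that member stays lower in 49, gives way in none, and the call is too close in none; this pair was itself counted for the class.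

Looking ahead to the next pair of this class, take the difference at ωB97M-V/def2-TZVP to be its value at B3LYP-D3(BJ)/def2-SVP: within 0.6 kcal/mol of that value eight times out of ten; in 49 of the 49 ranked pairs the lower member stays the same; a difference changes by 0.2 kcal/mol in the median, a reaction energy on its own shifts by 4.2 kcal/mol: at least twice as much; the counts compare one setting with the other and give no verdict on either level.

This pair's own difference changes by 0.6 kcal/mol between the two settings, within the rule's 0.6 kcal/mol; the ranking is the same both times: the pentafluorophenyl member lies lower at B3LYP-D3(BJ)/def2-SVP and at ωB97M-V/def2-TZVP.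

How often such an estimate holds was counted on some computed cases of the class; for further cases it may hold less often.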